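`FC(F)(F)[C+]([CH:6]=[CH2:8])/[CH:2]=[CH:5]/C(F)(F)F`

Start with the groups, and you will see that two of them do all the decorating here. One trifluoromethyl group sits on C5, a reacting atom, and the other sits on the unlabelled carbon that carries the formal positive charge, which stands next to both C2 and C6. What do the remaining reacting atoms bear? C2 and C6 each bear one hydrogen, and C8 is a bare methylene end with two hydrogens. C5 has one hydrogen beside its trifluoromethyl group. Now put the whole reaction in your notes: `FC(F)(F)[C+]([CH:6]=[CH2:8])/[CH:2]=[CH:5]/C(F)(F)F>>FC(F)(F)C1=[CH:2][C@H:5](C(F)(F)F)[CH2:8][CH+:6]1`.

What do you have on the left? You have an open chain of five carbon atoms, running C8, C6, the charged carbon, C2, C5, with a double bond on each side of the charged carbon. What do you have on the right? You have a ring of five carbon atoms, with one double bond in it and the formal positive charge on C6. The step drawn here, read from left to right, is a 4 pi electrocyclic ring closure of a pentadienyl cation.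

Which bonds change, then? Follow the two ends of the chain with your finger. One bond forms, C8-C5, and it joins those ends, so the ring closes. Nothing breaks outright. C8-C6 drops to a single bond, and C2-C5 drops to a single bond as well. Where has the double bond gone in the drawing? You find it between C2 and the ring carbon bearing the trifluoromethyl group, the carbon that held the formal charge on the left. That charge now stands on C6, which keeps its one hydrogen and sits right next to that same ring carbon.

Look at the new neighbours too. C8 is now a ring methylene between C5 and C6. C5 now holds four different neighbours: its hydrogen, its trifluoromethyl group, C2 and C8. It is a stereocentre, and the product is drawn with one configuration there. Count around the ring and you will see that the two trifluoromethyl groups stand on the two carbons on either side of C2.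

A bond's progress is the share made of its change in Wiberg bond order from end to end of the path; the energies, electronic, in the gas phase, at B3LYP-D3(BJ)/def2-SVP, count from the minimum at the reactant end of the path. The step has a barrier of 4.7 kcal/mol and a reaction energy of -24.3 kcal/mol. At the saddle point C8-C5 measures 2.29 Å (bond order 0.34). 27%: so far the forming bond has come at the saddle point; over 55 steps of the class, computed alike, the median is 29%, and the middle eight tenths run from 20% to 44%: this step lies inside that span. Of these steps the half with a reaction energy of -19.9 kcal/mol or under has its saddle points at a median of 26%, the other half at 40%: in this class the bonds have come less far at the saddle points of the more downhill steps; this step is of the more downhill half. Taken class by class, 116 classes computed alike: the classes' saddle points lie at a median of 27% in the third with the most downhill median reaction energies (-107.7 kcal/mol to -31.9 kcal/mol), 40% in the middle third, 51% in the third at the uphill end (-6.0 kcal/mol to +37.8 kcal/mol); this step's class, at -19.9 kcal/mol, belongs to the middle third; for related steps textbooks know this direction, the more downhill the earlier the saddle point, as the Hammond postulate. In this step's class the bonds have come within 15 points of the class's median in eight of ten or more of the steps: so much to allow for on a next step of the class; less far the more downhill that next step is.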